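`Br[c:5]1[cH:8][cH:9]o[cH:1]1.C[N:7]=[O:3]`

Bonds to be made and broken sit at C1, C5, C8, C9, N7 and O3 in `Br[c:5]1[cH:8][cH:9]o[cH:1]1.C[N:7]=[O:3]>>C[N:7]1[C@@H:1]2O[C@@H:9]([CH:8]=[C:5]2Br)[O:3]1`. The step drawn here, read from left to right, is a hetero-Diels-Alder reaction of a diene with a heterodienophile.

The diene is `Br[c:5]1[cH:8][cH:9]o[cH:1]1`, a furan ring of five atoms: one oxygen and four carbons. C1 and C9 are the two ring carbons joined to the ring oxygen, and each carries one hydrogen. C5 is joined to C1 and carries the bromine. C8 lies between C5 and C9 and carries one hydrogen. In the ring as drawn, the double bonds are C1-C5 and C8-C9, and C5-C8 is the single bond between them. The heterodienophile is `C[N:7]=[O:3]`, nitrosomethane: a methyl group on N7, with N7 doubly bonded to O3.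

Two bonds form, and both join the two molecules: C1-N7 and C9-O3. The nitrogen bonds to the ring carbon beside the bromine-bearing C5, and the oxygen bonds to the other end of the diene, the carbon beside C8. No bond breaks outright. C1-C5 drops to a single bond, and so does C8-C9. C5-C8 rises to a double bond. N7-O3 drops to a single bond.

The product is `C[N:7]1[O:3][C@@H:9]2[CH:8]=[C:5](Br)[C@H:1]1O2`, a bridged bicycle. New in it is a six-membered ring of C1, C5, C8, C9, O3 and N7, spanned by the old ring oxygen between C1 and C9. C1 now bears N7 and C9 now bears O3, and each keeps its hydrogen. The one carbon-carbon double bond in the product joins C5, with its bromine, to C8, with its hydrogen.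

On geometries from B3LYP-D3(BJ)/def2-SVP throughout: electronic energies in the gas phase, with barriers from the separated molecules. The transition state computed for this step is the exo one; the endo one lies lower in energy. This step's barrier reads 14.7 kcal/mol at B3LYP-D3(BJ)/def2-SVP and 22.4 kcal/mol at ωB97M-V/def2-TZVP, a move by +7.7 kcal/mol. Among the 638 steps of its class computed alike the median move is +5.2 kcal/mol; between +1.3 kcal/mol and +9.4 kcal/mol lie eight of ten: this step lies inside that span. A next step of this class computed alike: its barrier at B3LYP-D3(BJ)/def2-SVP plus the class's median, give or take 4.2 kcal/mol, is what to expect at ωB97M-V/def2-TZVP: it held in eight of ten or more of these steps. Held against this step: the sum, 19.9 kcal/mol, lies 2.5 kcal/mol from the barrier at ωB97M-V/def2-TZVP, 22.4 kcal/mol: inside the allowance.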